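`FC(F)(F)[C:4]#[N+:9][O-:8].CC(=O)[N:3]=[C:6]=O`

Five atoms make up the ring in which the bonds change: C4, N9 and O8 from one reactant, N3 and C6 from the other. The reaction as drawn is `FC(F)(F)[C:4]#[N+:9][O-:8].CC(=O)[N:3]=[C:6]=O>>CC(=O)[n:3]1[c:4](C(F)(F)F)[n:9][o:8][c:6]1=O`. One reactant, `FC(F)(F)[C:4]#[N+:9][O-:8]`, is a chain of three atoms, C4, N9 and O8, with a trifluoromethyl group on C4, a triple bond from C4 to N9, a positive formal charge on N9 and a negative formal charge on O8. The other, `CC(=O)[N:3]=[C:6]=O`, has an acetyl group on N3, a double bond from N3 to C6, and another double bond from C6 to an oxygen atom that stays outside the ring. The step drawn here, read from left to right, is a 1,3-dipolar cycloaddition of a nitrile oxide to an isocyanate. Two bonds form: C4-N3 joins the carbon end of the chain to the nitrogen atom of the partner, and O8-C6 joins the oxygen end of the chain to the central carbon atom of the partner. In the product, `CC(=O)[n:3]1[c:4](C(F)(F)F)[n:9][o:8][c:6]1=O`, the ring runs from N3 through C4, N9, O8 and C6 and back to N3. N3 keeps its acetyl group, C4 keeps the trifluoromethyl group, and C6 keeps its outer oxygen atom as a carbonyl group. N3-C6 drops to a single bond, and C4-N9 drops from a triple bond to a double bond. The drawing of the product carries no formal charges on N9 and O8.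

For the path, the level is B3LYP-D3(BJ)/def2-SVP in the gas phase, the energies are given in electronic energy and a barrier is counted from the complex of the two partners, unless something else is named. Charges are IAO charges and bond orders are Wiberg bond orders in the IAO basis. The bonds to look at along the path are C4-N3 and O8-C6. At 1% of the stretch of the path in which the bonds change, the electronic energy at B3LYP-D3(BJ)/def2-SVP in the gas phase is 15.0 kcal/mol above the complex of the two partners, with C4-N3 at 2.40 Å (bond order 0.05), O8-C6 at 2.45 Å (0.07). Where does the transition state lie? The transition state is reached at 33% of the stretch of the path in which the bonds change. How high does the energy stand there? The calculation gives a barrier of 23.2 kcal/mol above the complex of the two partners, in electronic energy at B3LYP-D3(BJ)/def2-SVP in the gas phase. Beside it stands a barrier of 24.5 kcal/mol above the complex of the two partners, in electronic energy at ωB97M-V/def2-TZVP//B3LYP-D3(BJ)/def2-SVP in the gas phase. How far have the two forming bonds come at that point? Early or late is judged here by the bond orders: on average the two forming bonds have come 24% of their way at the transition state (early under 40%, late over 60%), which makes it early; the place on the way, in per cent of the stretch, is a second measure. C4-N3 and O8-C6 are about equally far along at the transition state. The path has a single stage. For the stretch beyond the transition state, the atoms to look at remain C4, N3, O8 and C6. At 96% of the stretch of the path in which the bonds change, the electronic energy at B3LYP-D3(BJ)/def2-SVP in the gas phase is 31.4 kcal/mol below the complex of the two partners, with C4-N3 at 1.49 Å (bond order 1.04), O8-C6 at 1.46 Å (0.93). From the point at 96% of that stretch the energy has 13.4 kcal/mol yet to fall to the minimum at the product end of the path. The calculation finds a reaction energy of -44.8 kcal/mol between the minima at the two ends of the path, in electronic energy at B3LYP-D3(BJ)/def2-SVP in the gas phase. With the geometries unchanged, a better level, ωB97M-V/def2-TZVP, gives this step a reaction energy of -52.4 kcal/mol.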